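Groups at the reacting atoms, read off the six-membered ring of `C[C:4]1=[CH:1][CH2:8][CH:5]=[C:6](Cc2ccccc2)[CH2:7]1`: C7 is a ring methylene flanked by C4, which bears a methyl group, and C6, which bears a benzyl group, while C8 is a ring methylene flanked by C1 and C5, each of which carries one hydrogen and no other group. The whole step, labelled: `C[C:4]1=[CH:1][CH2:8][CH:5]=[C:6](Cc2ccccc2)[CH2:7]1>>C[c:4]1[cH:1][cH:8][cH:5][c:6](Cc2ccccc2)[cH:7]1.[H][H]`. The step drawn here, read from left to right, is a loss of dihydrogen from a cyclohexa-1,4-diene to an arene. Left side, one molecule: the diene, with its double bonds drawn at C1-C4 and C6-C5. C7 and C8 stand opposite each other in that ring, with C1 and C4 between them on one side and C5 and C6 on the other. Right side, two molecules: the arene `C[c:4]1[cH:1][cH:8][cH:5][c:6](Cc2ccccc2)[cH:7]1` and dihydrogen. New on the product side: H8-H7, the one bond that forms, between hydrogens that come from two different ring carbons. Gone: C8-H8 and C7-H7. C7 and C8 each end as ring carbons of the arene bearing one hydrogen. C8-C1, C8-C5, C4-C7 and C7-C6, drawn single in the diene, gain double-bond character. One set of geometries, optimised at B3LYP-D3(BJ)/def2-SVP, serves both levels; reaction energies are differences between the separate, relaxed molecules of the two sides; electronic energies in the gas phase are used throughout. This step's reaction energy is 1.2 kcal/mol at B3LYP-D3(BJ)/def2-SVP and 3.8 kcal/mol at ωB97M-V/def2-TZVP, a shift of +2.6 kcal/mol. In this class, with 117 steps counted, the shift has its median at +2.7 kcal/mol; +2.3 kcal/mol to +3.5 kcal/mol holds eight of ten; this step is among those counted and lies inside that span. With a further step of this class in hand, add 2.7 kcal/mol to its reaction energy at B3LYP-D3(BJ)/def2-SVP to estimate the one at ωB97M-V/def2-TZVP, with a margin of 0.8 kcal/mol (how far that span reaches from its median); such a margin covers the move from one level to the other and says nothing of the error left at the second. On this step: 1.2 kcal/mol plus 2.7 kcal/mol gives 3.9 kcal/mol, against 3.8 kcal/mol at ωB97M-V/def2-TZVP; the difference, 0.1 kcal/mol, is inside the margin.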